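Let us put the two structures side by side and read what sits where. The amino member is `C/[C:8]([C:9](=O)[CH2:5]N)=[CH:7]\N`, the methyl member is `C/[CH:7]=[C:8](\C)[C:9](=O)[CH2:5]N`. In both, the carbonyl carbon C9 carries the aminomethyl carbon C5 on one side and the alkene carbon C8 on the other, C8 bears a methyl group, and C8 is doubly bonded to C7. The one thing we change is the group on C7: an amino group in one case, a methyl group in the other.

Now the products, `C[C:8](=[C:9]=O)[CH:7](N)[CH2:5]N` and `C[C@@H:7]([C:8](C)=[C:9]=O)[CH2:5]N`. Between reactant and product C5-C9 breaks and C5-C7 forms. C8-C7 drops to a single bond and C9-C8 rises to a double bond, which leaves a ketene unit. The reacting atoms C5, C7, C8 and C9 form a ring of four atoms at the saddle point. The varied group therefore sits directly on an atom that gains a bond.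

What would one say from the drawings alone? The forecaster pictured a tight saddle point with charge separation, and it reasoned that C5 would carry cationic character. The forecaster argued that the nitrogen on C7 would stabilise the reactant by conjugation with the carbonyl group. It reasoned that the same lone pair should feed the forming bond at C7, so the saddle point should profit at least as much as the reactant. A methyl group was thought to give only weak help. The amino member was therefore expected to have the lower barrier, with part of the gain expected to be offset in the reactant.

Before any energy goes on the board, our convention: the level is B3LYP-D3/TZVP in the gas phase and the energies are given in electronic energy, unless something else is named; a barrier is counted from the reactant as the data set optimised it on its own. The energies are the RGD1 data set's own, at B3LYP-D3/TZVP; the set assigned each saddle point to its reaction with a trained classifier and reports no path followed from any of them at a DFT level; bond orders and charges are ours, at B3LYP-D3(BJ)/def2-SVP on the data set's geometries.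

On the two barriers: the blind forecast that the amino member would have the lower barrier holds: the barrier in electronic energy at B3LYP-D3/TZVP in the gas phase (above the reactant as the data set optimised it on its own) for the methyl member, 80.4 kcal/mol, is higher than that for the amino member, 71.6 kcal/mol. The calculation gives the difference directly: the barrier in electronic energy at B3LYP-D3/TZVP in the gas phase (above the reactant as the data set optimised it on its own) of the amino member lies 8.8 kcal/mol below that of the methyl member.

Next we look at each saddle point, and for that we need one definition: by bond order is meant the Wiberg bond order in the IAO basis, by charge the IAO charge, at B3LYP-D3(BJ)/def2-SVP on the data set's geometries. The changed group stands on C7, and we ask about that atom to begin with: the charge on C7 at the transition state of the amino member, 0.09 e, is more positive than that at the transition state of the methyl member, -0.01 e. Its new bonding partner is C5, and there the calculation finds that the charge on C5 at the transition state of the amino member, -0.29 e, is more negative than that at the transition state of the methyl member, -0.26 e. By this measure, the forecast that C5 would carry cationic character does not hold in either member. On the other descriptors, the two members are about the same in the mean share of their change in bond order that the two forming and breaking bonds have made, the charge on C9 and the synchronicity, all at the transition state. On the position, the transition state is central in both members.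

Then the two product sides: the reaction energy in electronic energy at B3LYP-D3/TZVP in the gas phase (between the molecules of the two sides, each as the data set optimised it on its own) for the methyl member, 8.6 kcal/mol, is lower than that for the amino member, 18.1 kcal/mol.

That leaves the size of the gap between the barriers: the blind forecast of 3.0 kcal/mol for the gap by which the amino member would lie below the other, both barriers taken in electronic energy at B3LYP-D3/TZVP in the gas phase (above the reactant as the data set optimised it on its own), came out 5.8 kcal/mol too small.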